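Notes to self on `c1ccc([C:4]2=[CH:9]C[CH:5]=[CH:8]2)cc1.[CH2:6]=[O:7]>>c1ccc([C:4]2=[CH:8][C@H:5]3C[C@@H:9]2[O:7][CH2:6]3)cc1`. Reading the drawn structures: `[CH:5]1=[CH:8][C:4](c2ccccc2)=[CH:9]C1` is a five-membered carbocycle with two double bonds, C4-C9 and C5-C8, joined through the C8-C4 single bond. C4 carries the phenyl ring. C9 and C5 each carry one hydrogen and are both attached to the ring methylene, which takes no part in the bond changes. The partner `[CH2:6]=[O:7]` has only hydrogens on C6 and nothing on O7.

In the product `[CH:8]1=[C:4](c2ccccc2)[C@@H:9]2C[C@H:5]1[CH2:6][O:7]2`, C5-C6 forms and C9-O7 forms, so the oxygen ends up next to the phenyl-bearing carbon and the methylene C6 at the other terminus. C8-C4 rises to a double bond. C5-C8 drops to a single bond, C4-C9 drops to a single bond, and C6-O7 drops to a single bond. The old ring methylene becomes a bridge in a bicyclic ether.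

The saddle point and the minima on both sides were optimised at B3LYP-D3(BJ)/def2-SVP; all other levels are single points on those structures. What is open: how high is the barrier, and what does a change of level do to it for this saddle point?

Convention, to be clear for later: what follows is electronic energy at B3LYP-D3(BJ)/def2-SVP in the gas phase wherever nothing else is named, with each barrier counted from the separated molecules.

Shifts, starting with the two levels that keep the same functional name. As computed, going from B3LYP-D3(BJ)/def2-SVP to B3LYP/def2-SVP//B3LYP-D3(BJ)/def2-SVP, in electronic energy in the gas phase, raises the barrier, counted from the separated molecules, by 5.5 kcal/mol. With the other basis set, going from B3LYP-D3(BJ)/def2-SVP to B3LYP/6-31G(d)//B3LYP-D3(BJ)/def2-SVP, in electronic energy in the gas phase, raises the barrier, counted from the separated molecules, by 4.3 kcal/mol (this shift includes the effect of dropping the dispersion correction). Next the two levels of the second family: going from B3LYP-D3(BJ)/def2-SVP to M06-2X/6-31G(d)//B3LYP-D3(BJ)/def2-SVP, in electronic energy in the gas phase, moves the barrier, counted from the separated molecules, by 0.6 kcal/mol, which counts as about the same. In the same family, going from B3LYP-D3(BJ)/def2-SVP to M06-2X/6-311+G(d,p)//B3LYP-D3(BJ)/def2-SVP, in electronic energy in the gas phase, raises the barrier, counted from the separated molecules, by 3.0 kcal/mol. For the remaining level, going from B3LYP-D3(BJ)/def2-SVP to ωB97X-D/6-311+G(d,p)//B3LYP-D3(BJ)/def2-SVP, in electronic energy in the gas phase, raises the barrier, counted from the separated molecules, by 4.2 kcal/mol.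

Now the barriers themselves, same order. The geometry's own level yields a 13.0 kcal/mol barrier in electronic energy above the separated molecules at B3LYP-D3(BJ)/def2-SVP in the gas phase. The single points then give an 18.5 kcal/mol barrier in electronic energy above the separated molecules at B3LYP/def2-SVP//B3LYP-D3(BJ)/def2-SVP in the gas phase and a 17.3 kcal/mol barrier in electronic energy above the separated molecules at B3LYP/6-31G(d)//B3LYP-D3(BJ)/def2-SVP in the gas phase. The next pair comes out as a 13.6 kcal/mol barrier in electronic energy above the separated molecules at M06-2X/6-31G(d)//B3LYP-D3(BJ)/def2-SVP in the gas phase and a 15.9 kcal/mol barrier in electronic energy above the separated molecules at M06-2X/6-311+G(d,p)//B3LYP-D3(BJ)/def2-SVP in the gas phase. Closing this list is a 17.2 kcal/mol barrier in electronic energy above the separated molecules at ωB97X-D/6-311+G(d,p)//B3LYP-D3(BJ)/def2-SVP in the gas phase.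

What about the reaction energies? The starting value is a reaction energy of -15.5 kcal/mol in electronic energy between the separate, relaxed molecules of the two sides at B3LYP-D3(BJ)/def2-SVP in the gas phase. Then come a reaction energy of -10.6 kcal/mol in electronic energy between the separate, relaxed molecules of the two sides at B3LYP/def2-SVP//B3LYP-D3(BJ)/def2-SVP in the gas phase and a reaction energy of -11.8 kcal/mol in electronic energy between the separate, relaxed molecules of the two sides at B3LYP/6-31G(d)//B3LYP-D3(BJ)/def2-SVP in the gas phase. The calculation finds a reaction energy of -22.5 kcal/mol in electronic energy between the separate, relaxed molecules of the two sides at M06-2X/6-31G(d)//B3LYP-D3(BJ)/def2-SVP in the gas phase and a reaction energy of -17.7 kcal/mol in electronic energy between the separate, relaxed molecules of the two sides at M06-2X/6-311+G(d,p)//B3LYP-D3(BJ)/def2-SVP in the gas phase. The entry left to note is a reaction energy of -15.8 kcal/mol in electronic energy between the separate, relaxed molecules of the two sides at ωB97X-D/6-311+G(d,p)//B3LYP-D3(BJ)/def2-SVP in the gas phase.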